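Student: Which bonds change when `C=N` meets `C#CC(N)=O`, and how far has each come at the top of the barrier?

Tutor: Begin with the bonds, read off the labelled reaction `[NH:1]=[CH2:9].C#[C:3][C:4](=O)[NH2:2]>>C#[C:3][CH2:9][NH2:1].O=[C:4]=[NH:2]`. Two bonds form: C9-C3 is a new bond between the methylene carbon of the imine and the inner alkyne carbon, and N1-H2 is a new bond between the imine nitrogen and a hydrogen of the amide group. Two bonds break: C3-C4 is lost between the alkyne carbon and the carbonyl carbon, and H2-N2 is lost at the amide nitrogen. Next to these, C9-N1 drops to a single bond and N2-C4 rises to a double bond. The products are the amine `C#CCN` and `N=C=O`.

Now count the reacting atoms around: N1, C9, C3, C4, N2, H2. They close a ring of six atoms at the transition state. C3 carries the terminal alkyne, C4 carries the carbonyl oxygen, and C9 carries only hydrogens. What remains open are three questions. How long are the four bonds at the saddle point? Has the hydrogen transfer or the exchange at carbon come further? And how high is the climb?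

The energies are electronic energies at B3LYP-D3/TZVP in the gas phase, each side as the set optimised it, each molecule on its own: the energies and the saddle point come from the RGD1 data set, which assigned the saddle point to this reaction with a trained classifier and reports no path followed from it at a DFT level. Ours are the bond orders (Wiberg, IAO basis) and the IAO charges, at B3LYP-D3(BJ)/def2-SVP on the set's geometries.

For the geometry, the optimised saddle point has lengths of 1.87 Å for C9-C3 and 1.04 Å for N1-H2 and 1.64 Å for C3-C4 and 1.81 Å for H2-N2 at the transition state. Lengths of different kinds of bond are hard to set side by side, and bond orders serve here. On the two bonds that break: the bond order of H2-N2 at the transition state, 0.14, is smaller than that of C3-C4, 0.72. On the two bonds that form: the bond order of C9-C3 at the transition state, 0.52, is smaller than that of N1-H2, 0.76.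

How far has each bond come, as a share of its own change? For the hydrogen: N1-H2 has made 82% of its change in bond order at the transition state, and H2-N2 has made 85% of its change in bond order. For the carbon skeleton: C9-C3 has made 50% of its change in bond order, and C3-C4 has made 28% of its change in bond order. Within the skeleton, at the transition state, C3-C4 is less advanced than C9-C3. Between hydrogen and skeleton, at the transition state, N1-H2 is further along than C9-C3.

Which side does this picture look like? Over the ring, the four forming and breaking bonds have made 61% of their change in bond order on average at the transition state, and the saddle point is late.

Now the energies. The climb comes out as a 37.8 kcal/mol barrier above the separate reactants. Setting the two sides against each other, the calculation finds a reaction energy that comes to -10.2 kcal/mol. For the way back there is a reverse barrier of 48.0 kcal/mol above the separate products.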